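Let us start with the bonds. Between `COC(=O)[CH:2]=[N+:1]=[N-:3]` and `COB(OC)[C:4]#[CH:8]`, C2-C4 forms and N3-C8 forms, and nothing is drawn as breaking. C4-C8, a triple bond in the alkyne, drops to a double bond in `COB(OC)[C:4]1=[CH:8][N:3]=[N:1][C@H:2]1C(=O)OC`, and C2-N1, a double bond in the diazo compound, drops to a single bond. The reacting atoms C2, N1, N3, C8 and C4 close a ring of five atoms at the transition state, with the ester carbonyl group s-cis to the reacting C2-N1 double bond. C4 carries the boron group, C8 a hydrogen, and C2 the ester group.

So we have one saddle point. How high is it, and what do we mean when we ask that? Which kind of energy do we quote, and how does the answer depend on the level and the medium? Before any value goes on the board we fix a convention: the level is ωB97M-V/def2-TZVP//B3LYP-D3(BJ)/def2-SVP in the gas phase and the energies are given in electronic energy, unless something else is named; a barrier is counted from the complex of the two partners.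

In that convention the calculation gives a 24.8 kcal/mol barrier in electronic energy above the complex of the two partners at ωB97M-V/def2-TZVP//B3LYP-D3(BJ)/def2-SVP in the gas phase.

Now we walk through the kinds of energy. With the vibrational ground state included, we have a 24.8 kcal/mol barrier in electronic energy with zero-point energy above the complex of the two partners at ωB97M-V/def2-TZVP//B3LYP-D3(BJ)/def2-SVP in the gas phase. The enthalpy of activation is the difference in enthalpy between the transition state and the starting point from which we count. For this step it comes out as a 23.9 kcal/mol barrier in enthalpy above the complex of the two partners at ωB97M-V/def2-TZVP//B3LYP-D3(BJ)/def2-SVP in the gas phase. Next on the board is a 26.4 kcal/mol barrier in free energy (harmonic, 1 atm) above the complex of the two partners at ωB97M-V/def2-TZVP//B3LYP-D3(BJ)/def2-SVP in the gas phase. On the geometry's own level, going from electronic energy to free energy (harmonic, 1 atm) at B3LYP-D3(BJ)/def2-SVP in the gas phase raises the barrier, counted from the complex of the two partners, by 1.7 kcal/mol. What happens when the low modes are treated differently? We then find a 26.0 kcal/mol barrier in free energy (low modes after Grimme, 1 atm) above the complex of the two partners at ωB97M-V/def2-TZVP//B3LYP-D3(BJ)/def2-SVP in the gas phase. And the standard state? The computed value is a 26.0 kcal/mol barrier in free energy (low modes after Grimme, 1 M) above the complex of the two partners at ωB97M-V/def2-TZVP//B3LYP-D3(BJ)/def2-SVP in the gas phase.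

Now we keep the geometries and change the level: with the saddle point and the minima on both sides kept as optimised at B3LYP-D3(BJ)/def2-SVP, the barrier in electronic energy above the complex of the two partners in the gas phase comes to 22.0 kcal/mol at B3LYP-D3(BJ)/def2-SVP, 20.4 kcal/mol at PBE0-D3(BJ)/def2-SVP, 21.0 kcal/mol at PBE0-D3(BJ)/def2-TZVP and 24.8 kcal/mol at ωB97M-V/def2-TZVP. Against the geometry's own level, going from B3LYP-D3(BJ)/def2-SVP to PBE0-D3(BJ)/def2-SVP//B3LYP-D3(BJ)/def2-SVP, in electronic energy in the gas phase, lowers the barrier, counted from the complex of the two partners, by 1.6 kcal/mol. With the other basis, going from B3LYP-D3(BJ)/def2-SVP to PBE0-D3(BJ)/def2-TZVP//B3LYP-D3(BJ)/def2-SVP, in electronic energy in the gas phase, moves the barrier, counted from the complex of the two partners, by 1.0 kcal/mol, which counts as about the same.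

The medium comes at the end. For acetonitrile, going from the gas phase to a conductor-like polarizable continuum model of acetonitrile at B3LYP-D3(BJ)/def2-SVP, in electronic energy, moves the barrier, counted from the complex of the two partners, by 0.4 kcal/mol, which counts as about the same, and going from the gas phase to the SMD (solvation model based on density) continuum model of acetonitrile at B3LYP-D3(BJ)/def2-SVP, in electronic energy, moves the barrier, counted from the complex of the two partners, by 0.2 kcal/mol, which counts as about the same. For toluene, going from the gas phase to a conductor-like polarizable continuum model of toluene at B3LYP-D3(BJ)/def2-SVP, in electronic energy, moves the barrier, counted from the complex of the two partners, by 0.2 kcal/mol, which counts as about the same, and going from the gas phase to the SMD (solvation model based on density) continuum model of toluene at B3LYP-D3(BJ)/def2-SVP, in electronic energy, moves the barrier, counted from the complex of the two partners, by 0.4 kcal/mol, which counts as about the same.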